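`O=C1CC[N+:4](=[CH2:6])[N-:2]1.C[CH:7]=[CH2:5]>>C[C@@H:7]1[N:2]2C(=O)CC[N:4]2[CH2:6][CH2:5]1`

`O=C1CC[N+:4](=[CH2:6])[N-:2]1.COC[CH:7]=[CH2:5]>>COC[C@@H:7]1[N:2]2C(=O)CC[N:4]2[CH2:6][CH2:5]1`

The two reactions shown share their class: either one, taken from left to right as drawn, is a 1,3-dipolar cycloaddition of an azomethine imine to an alkene.

Same left-hand partner in both: the azomethine imine `[CH2:6]=[N+:4]1CCC(=O)[N-:2]1`, a five-membered ring bearing a carbonyl group. In it N4 carries a positive charge and the exocyclic methylene C6, and the neighbouring N2 carries a negative charge. The other molecule on the left is an alkene with the double bond C5-C7, where C5 is the terminal methylene carbon. For the methyl member that alkene is `[CH2:5]=[CH:7]C`; for the methoxymethyl member it is `[CH2:5]=[CH:7]COC`. On the right each member has a single molecule, `C[C@H:7]1[CH2:5][CH2:6][N:4]2CCC(=O)[N:2]12` for the methyl member and `COC[C@H:7]1[CH2:5][CH2:6][N:4]2CCC(=O)[N:2]12` for the methoxymethyl member, each with two fused five-membered rings and no formal charges. The two rings share N2 and N4. Two bonds form, C6-C5 and N2-C7, and the new ring runs N2, N4, C6, C5, C7. C6-N4 drops to a single bond, and C5-C7 drops to a single bond. The one group that changes is the group on C7: a methyl group in the methyl member, a methoxymethyl group in the methoxymethyl member. On both sides it sits directly on C7, an atom whose bonds change: on the left on an alkene carbon, on the right on the ring carbon bonded to N2 and C5.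

Gas phase and electronic energy are common to the four reaction energies; which member has the lower, that is the more negative, reaction energy is said only for differences above 1.0 kcal/mol; either member's reaction energy is a difference between the separate, relaxed molecules of the two sides: right-hand side less left-hand side; at neither level is a structure relaxed again: reactants and products stand as optimised at B3LYP-D3(BJ)/def2-SVP.

For the reaction energy at B3LYP-D3(BJ)/def2-SVP the calculation returns -44.6 kcal/mol for the methyl member and -47.5 kcal/mol for the methoxymethyl member: the methoxymethyl member is lower in reaction energy by 2.9 kcal/mol.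

At ωB97M-V/def2-TZVP the methyl member shows a reaction energy of -46.7 kcal/mol, the methoxymethyl member one of -48.9 kcal/mol: the methoxymethyl member is lower in reaction energy by 2.2 kcal/mol.

Subtracting the methyl member's reaction energy from the methoxymethyl member's gives the energy of a formal exchange: the methoxymethyl member's reaction forwards, the methyl member's backwards.

From B3LYP-D3(BJ)/def2-SVP to ωB97M-V/def2-TZVP, -2.1 kcal/mol is the shift of the methyl member's reaction energy and -1.4 kcal/mol that of the methoxymethyl member's: the difference goes from -2.9 kcal/mol to -2.2 kcal/mol, a change of 0.7 kcal/mol.

From 303 reactions of this class 288 pairs were formed and counted: by size, reaction energies shift by 2.0 kcal/mol in the median and differences change by 0.5 kcal/mol; eight in ten differences change by no more than 1.0 kcal/mol; ranking is possible at B3LYP-D3(BJ)/def2-SVP for 200 pairs: at ωB97M-V/def2-TZVP the ranking comes out the same in 180, opposite in none, too close to call in 20; this pair is one of the pairs counted for the class.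

In the case of one more pair from this class, take the difference as it stands at B3LYP-D3(BJ)/def2-SVP and use that value at ωB97M-V/def2-TZVP: eight pairs out of ten stay within 1.0 kcal/mol; in 180 of the 200 ranked pairs the lower member stays the same; single reaction energies are shifted at least twice as much, 2.0 kcal/mol against 0.5 kcal/mol in the median; the accuracy of either level is not what these counts test.

Held against that rule, this pair's difference changes by 0.7 kcal/mol, within the rule's 1.0 kcal/mol; the methoxymethyl member stays the lower member, at B3LYP-D3(BJ)/def2-SVP and at ωB97M-V/def2-TZVP.

How often such an estimate holds was counted on some computed cases of the class; for further cases it may hold less often.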